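The bonds to make and break here, by atom label, come straight off the drawn reaction: `[NH:6]=[CH2:9].[H]/N=[CH:2]\[CH:1](CN)[NH2:3]>>[H]/N=[CH:2]\[CH2:9][NH2:6].[H]/[N:3]=[CH:1]/CN`. A class means here the same pattern of bonds that form, break or change their order, between the same elements; its members are steps of two public data sets, computed anew. Two bonds form, C9-C2 and N6-H3. Two bonds break, C1-C2 and N3-H3. C1-N3 rises to a double bond and C9-N6 drops to a single bond.

One molecule is methanimine: C9 is a methylene end with a double bond to N6, and N6 bears one hydrogen. There is nothing else on it. The other molecule is a chain of three carbons with C1 in the middle. C1 bears four things: C2, N3, an aminomethyl group and one hydrogen. C2 is an imine carbon, with one hydrogen of its own and a double bond to an unlabelled nitrogen that bears a hydrogen. N3 is an amino group, and H3 is one of its two hydrogens. The unlabelled imine nitrogen and the aminomethyl group hold no bond that changes.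

So the imine carbon C2 leaves C1 for C9, and H3 leaves N3 for N6. At the saddle point the reacting atoms form a ring of six atoms, running C1, C2, C9, N6, H3, N3.

New in the products: C9 now bears C2, and N6 is an amino group with two hydrogens. C1 is now an imine carbon, N3 its imine nitrogen with one hydrogen, and the aminomethyl group stays on C1. Both products are the same chain of atoms, and as drawn they differ in the arrangement at the imine double bond.

The geometries come from B3LYP-D3(BJ)/def2-SVP; the barriers, electronic energies in the gas phase, count from the separated molecules. This step's barrier is 58.1 kcal/mol at M06-2X/def2-TZVP and 61.1 kcal/mol at ωB97M-V/def2-TZVP: it moves by +3.0 kcal/mol. Of its class 88 steps are computed alike: for them that move has a median of +1.9 kcal/mol, and eight of ten lie between +0.4 kcal/mol and +2.6 kcal/mol: this step lies over the upper end of that span. The barrier at M06-2X/def2-TZVP with the class's median added came within 1.5 kcal/mol of the barrier at ωB97M-V/def2-TZVP in eight of ten or more of these steps: allow for as much on a next step of the class. This step's own sum, 60.0 kcal/mol, misses its barrier at ωB97M-V/def2-TZVP by 1.1 kcal/mol: within the allowance; the allowance is the longer of the span's two sides, so a step beyond the span's nearer end can still lie within the allowance; with nothing added the two barriers lie 3.0 kcal/mol apart; this step is itself among the 88 steps counted.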